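What does swapping the methoxy group for a cyanomethyl group do to the barrier when this aryl azide adds to the alkene?

Let us read the drawings before any energy. The methoxy member is `Fc1cccc([N:1]=[N+:4]=[N-:7])c1.CO[CH:6]=[CH2:9]>>CO[C@H:6]1[N:7]=[N:4][N:1](c2cccc(F)c2)[CH2:9]1`. The cyanomethyl member is `Fc1cccc([N:1]=[N+:4]=[N-:7])c1.N#CC[CH:6]=[CH2:9]>>N#CC[C@H:6]1[N:7]=[N:4][N:1](c2cccc(F)c2)[CH2:9]1`. Both start from the same azide, `[N-:7]=[N+:4]=[N:1]c1cccc(F)c1`, whose fluorinated ring sits on N1, with N4 in the middle and N7 at the terminus. Two bonds form in each member: N1-C9 and N7-C6. Each product closes a ring through N1, N4, N7, C6 and C9. C9 is a methylene end that carries no substituent. C6 carries the one group that differs. In the alkene `[CH2:9]=[CH:6]OC` an oxygen sits directly on C6, and a methyl group sits on that oxygen. In the alkene `[CH2:9]=[CH:6]CC#N` a saturated carbon sits on C6, and the cyano group hangs from that carbon. The varied group therefore stands on an atom that gains a bond.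

From these structures the forecaster expected the cyano group to exert a weak inductive pull through the saturated carbon and leave the alkene essentially unactivated. The forecaster reasoned that the oxygen on C6 would donate strongly and would shrink the orbital gap with the azide. It reasoned that joining C6 to N7 would be the less favourable matching and would spend part of that advantage. The forecaster concluded that the methoxy member would have the lower barrier and that the gap would be small.

Unless the sentence names something else, read every energy as electronic energy at ωB97M-V/def2-TZVP on geometries from B3LYP-D3(BJ)/def2-SVP in the gas phase and every barrier as measured from the separated molecules. The blind forecast that the methoxy member would have the lower barrier does not hold: the barrier in electronic energy above the separated molecules at ωB97M-V/def2-TZVP//B3LYP-D3(BJ)/def2-SVP in the gas phase for the cyanomethyl member, 18.4 kcal/mol, is lower than that for the methoxy member, 23.7 kcal/mol. Turning to the size of the gap, the blind forecast of 2.0 kcal/mol for the gap by which the methoxy member would lie below the other, both barriers taken in electronic energy above the separated molecules at ωB97M-V/def2-TZVP//B3LYP-D3(BJ)/def2-SVP in the gas phase, came out 7.3 kcal/mol too large. Set side by side, the barrier in electronic energy above the separated molecules at ωB97M-V/def2-TZVP//B3LYP-D3(BJ)/def2-SVP in the gas phase of the methoxy member lies 5.3 kcal/mol above that of the cyanomethyl member.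

Now look at the two transition states. For what comes next, the bond orders are of Wiberg's kind, in the IAO basis and the charges are IAO charges, at B3LYP-D3(BJ)/def2-SVP. The transition state is early in both members, and the two members are about the same in the mean share of their change in bond order that the two forming bonds have made, the charge on N1 and the synchronicity, all at the transition state.

Start with the new bond that ends on the atom carrying the changed group, N7-C6. At its carbon end, the charge on C6 at the transition state of the methoxy member, 0.06 e, is more positive than that at the transition state of the cyanomethyl member, -0.14 e. At its nitrogen end, the charge on N7 at the transition state of the methoxy member, -0.19 e, is more negative than that at the transition state of the cyanomethyl member, -0.16 e. The other new bond, N1-C9, ends on the methylene carbon, and there the calculation has C9 with a charge of -0.27 e at the transition state of the methoxy member and C9 with a charge of -0.25 e at the transition state of the cyanomethyl member.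

At the product end of the step, the reaction energy in electronic energy between the separate, relaxed molecules of the two sides at ωB97M-V/def2-TZVP//B3LYP-D3(BJ)/def2-SVP in the gas phase for the methoxy member, -29.4 kcal/mol, is higher than that for the cyanomethyl member, -31.4 kcal/mol. One comparison remains: the barrier in electronic energy above the separated molecules at B3LYP-D3(BJ)/def2-SVP in the gas phase for the methoxy member, 17.3 kcal/mol, is higher than that for the cyanomethyl member, 12.3 kcal/mol.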